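The bonds to be made and broken are named by the labels of `CC[C:4](=[O:7])/[C:3](c1ccco1)=[C:6](/C)[O:8][SiH3:1]>>CC/[C:4]([O:7][SiH3:1])=[C:3](\c1ccco1)[C:6](C)=[O:8]`: O7-Si1 is the bond to be made, and O8-Si1 is the bond to be broken. As drawn, from left to right, this step is a 1,5-shift of a silyl group between the two oxygens of a silyl enol ether of a 1,3-dicarbonyl compound.

The reactant, `CC[C:4](=[O:7])/[C:3](=[C:6](/C)[O:8][SiH3:1])c1ccco1`, has a backbone of three carbons, C4, C3 and C6, with an oxygen on each end of it. C4 is a ketone carbon: it carries an ethyl group, a double bond to O7 and a single bond to C3. C3, the middle carbon, carries a furan ring, attached through the ring carbon next to the ring oxygen, and it is joined to C6 by a carbon-carbon double bond. C6 carries a methyl group and a single bond to O8. O8 in turn carries the silyl group through Si1, whose three other substituents are hydrogens. As drawn, O7 is a carbonyl oxygen with one neighbour, C4, and O8 is an ether oxygen with two neighbours, C6 and Si1.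

In this one step, O8-Si1 breaks and O7-Si1 forms. Along the backbone, C4-C3 rises to a double bond, C6-O8 rises to a double bond, O7-C4 drops to a single bond, and C3-C6 drops to a single bond. The ethyl group stays on C4, the methyl group on C6 and the furan ring on C3, and Si1 keeps its three hydrogens.

What is new in the product, `CC/[C:4]([O:7][SiH3:1])=[C:3](/[C:6](C)=[O:8])c1ccco1`, is the silyl enol ether on the other side of the backbone: O7 bears the silyl group, C4 and C3 share the carbon-carbon double bond, and C6 is now the ketone carbon, with O8 as its carbonyl oxygen. The two ends of the backbone differ as drawn, ethyl on one and methyl on the other, so reactant and product are two different molecules.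

B3LYP-D3(BJ)/def2-SVP for energies, geometries and harmonic frequencies alike, an ideal gas at 298.15 K and 1 atm; in this class one molecule passes through the saddle point, and barriers count from the reactant at its lowest located minimum. From electronic to Gibbs free energy a barrier adds three changes: zero-point energy, thermal enthalpy, and entropy times minus the temperature. 4.3 kcal/mol in electronic energy, 4.3 kcal/mol in free energy: a correction of 0.0 kcal/mol. 106 reactions of the class are counted: their median correction is +1.2 kcal/mol, and four of five run from +0.4 kcal/mol to +2.2 kcal/mol; here it lies under that range. For a further reaction of the class: its electronic barrier plus 1.2 kcal/mol, margin 1.0 kcal/mol: enough in at least four of five counted reactions. Here: 4.3 kcal/mol plus 1.2 kcal/mol makes 5.5 kcal/mol, against 4.3 kcal/mol computed: 1.2 kcal/mol apart, outside the margin.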